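Which bonds have to be made and broken in `FC(F)[C:1]#[N+:3][S-:6].c1csc([CH:9]=[O:8])c1>>FC(F)[C:1]1=[N:3][S:6][O:8][C@H:9]1c1cccs1`, and how does this step stand within its class? The step drawn here, read from left to right, is a 1,3-dipolar cycloaddition of a nitrile sulfide to a carbonyl group. This way round is one of two ways in which these two partners could add; calculation alone does not settle which way such partners take in an experiment. C1-C9 and S6-O8 have to be made: the new C1-C9 bond joins the nitrile carbon to the carbonyl carbon, and the new S6-O8 bond joins the terminal sulfur to the carbonyl oxygen. Nothing has to be broken outright: C1-N3, drawn as a triple bond in the reactant, is a double bond in the product, and C9-O8 drops to a single bond. One partner is the nitrile sulfide, in which N3 stands between C1 and S6. C1 carries a difluoromethyl group, N3 a formal positive charge and S6 a formal negative charge. The other partner is an aldehyde of thiophene: C9 bears O8, one hydrogen and a thiophene ring, attached at the ring carbon next to the ring sulfur. The product is a neutral five-membered ring of C1, N3, S6, O8 and C9, in that order. C9 is a stereocentre in the product, drawn as a single configuration. A reaction energy is the difference between the separate, relaxed molecules of the two sides; the geometries come from B3LYP-D3(BJ)/def2-SVP and stay the same at both levels; all energies are electronic energies in the gas phase. The reaction energy of this step is -9.2 kcal/mol at B3LYP/def2-SVP, -17.4 kcal/mol at B3LYP-D3(BJ)/def2-SVP; that is a shift of -8.2 kcal/mol. Among the 63 steps counted for this class, the shift has a median of -7.3 kcal/mol, eight of ten from -9.4 kcal/mol to -5.6 kcal/mol; not among those counted, this step lies inside that span. Given a further step of the class, its reaction energy at B3LYP/def2-SVP less 7.3 kcal/mol stands for the one at B3LYP-D3(BJ)/def2-SVP, with a margin of 2.1 kcal/mol, that span's farthest reach from its median; such a margin covers the move from one level to the other and says nothing of the error left at the second. Worked on this step, -9.2 kcal/mol less 7.3 kcal/mol makes -16.5 kcal/mol, where B3LYP-D3(BJ)/def2-SVP gives -17.4 kcal/mol; the two values lie 0.9 kcal/mol apart, inside the margin. For steps of this kind the more reliable ωB97M-V/def2-TZVP puts the reaction energy about 10 kcal/mol lower than B3LYP-D3(BJ)/def2-SVP does, which would make it about -27 kcal/mol for this step.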